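The forecaster had the drawn step before it, `C(CC[N:5]([C@@H](c1ccnc(n1)Nc1ccc(C#N)cc1)c1ccc(cc1)/C=C/C#N)C(C)C)[CH2:9][Br:2]>>C(c1ccc(cc1)Nc1nc(ccn1)[C@@H](c1ccc(/C=C/C#N)cc1)[N+:5]1([CH2:9]CCC1)C(C)C)#N.[Br-:2]`, and the two bonds that change: N5-C9 forms and C9-Br2 breaks. It had no energy, no length and no bond order from the calculation. What can anyone read off the drawing? N5 bears an isopropyl group, a four-carbon chain ending in C9 and Br2, and a methine carbon with two ring substituents. In the product a ring of five members carries a formal positive charge, beside a bromide anion.

The step is a displacement of bromide by an amine of the same chain, which closes a ring.

What might structures alone suggest about the cost? From the drawing, one would expect the barrier to come mainly from separating charge, as a neutral molecule gives a cation and an anion. The forecaster reasoned that bromide would leave readily and that the primary C9 would be open to attack. It reasoned that the electron-poor rings would weaken N5 as a nucleophile slightly. The forecaster thought that forming a quaternary centre at N5 would cost energy. The tether should also keep nitrogen, carbon and bromine from lying on a straight line. The forecaster judged that the barrier would rest on the balance of these effects. The forecaster expected C9-Br2 to be strongly stretched at the transition state. It reasoned that N5-C9 would be longer there than in the product, because the groups on N5 would keep the nucleophile back.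

Each of these claims needs a number, and each number needs a stated origin.

Energies and geometries stem from OrbMol v2, a neural network potential.

Throughout, barriers start from the minimum at the start of the path, as gas-phase free energy (low modes after Grimme, 1 atm and 298 K), where nothing else is named.

How high is the climb? The calculation returns a barrier of 28.9 kcal/mol. The blind guess of 25.0 kcal/mol for the barrier was 3.9 kcal/mol too low. The path was followed from one initial conformer.

What of the balance between the two sides? Next comes a reaction energy that comes to 3.0 kcal/mol between the path's two minima, where the products stay together as an ion pair.

The bonding needs a definition before any value, and here GFN2-xTB provided the bond orders, of Wiberg's kind. For the two changing bonds, the calculation gives N5-C9 with a bond order of 0.36 at the saddle point and C9-Br2 with a bond order of 0.51.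

Now the distances, and the bond to bromine comes up for inspection. The optimised structures have a C9-Br2 distance of 1.95 Å at the start of the path and C9-Br2 at 2.55 Å at the transition state. The forecast of 2.58 Å for C9-Br2 turned out 0.03 Å too long.

And the new bond to nitrogen? The computed structures place N5-C9 at 2.02 Å at the transition state and N5-C9 at 1.53 Å at the path's product end. The blind guess of 2.08 Å for N5-C9 in the transition structure turned out 0.06 Å too long. The potential approximates ωB97M-V with def2-TZVPD. The uphill reaction energy belongs to the gas phase. A polar solvent stabilises the ammonium and bromide ions, and there such a ring closure runs downhill.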